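`N#Cc1cccc([C:4]#[N+:6][O-:8])c1.C1[CH:1]=[CH:7]1`

I start with the ring. Five atoms take part: C4, N6 and O8 from the nitrile oxide, C1 and C7 from the alkene. I write the whole change down as `N#Cc1cccc([C:4]#[N+:6][O-:8])c1.C1[CH:1]=[CH:7]1>>N#Cc1cccc([C:4]2=[N:6][O:8][C@H:7]3C[C@@H:1]23)c1`.

Now the partners. The nitrile oxide is `N#Cc1cccc([C:4]#[N+:6][O-:8])c1`. C4 hangs on a benzene ring, and that ring also carries a cyano group. C4 is drawn with a triple bond to N6. N6 bears a formal positive charge, O8 a formal negative one. The other partner is `C1[CH:1]=[CH:7]1`, a ring of three carbons. C1 and C7 share its double bond.

Next I list the bonds. C4-C1 forms. O8-C7 forms. These two are the new bonds. In the drawing, C4-N6 drops to a double bond. C1-C7 drops to a single bond. The product is `N#Cc1cccc([C:4]2=[N:6][O:8][C@H:7]3C[C@@H:1]23)c1`. It keeps the three-carbon ring. The new ring of five atoms shares the C1-C7 edge with it.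

What do I still want to know? How high is the barrier? Where on the path does the transition state lie? How long are the two new bonds near the start of the stretch, and how long further on? Does the path have one stage or several?

I need conventions before any value comes in. For the energies: barriers are counted from the complex of the two partners; unless something else is named they are given in electronic energy, in the gas phase, at B3LYP-D3(BJ)/def2-SVP. For the bonds: the bond orders are of Wiberg's kind, in the IAO basis.

I begin at the reactant end. The things to look at are the two gaps, from C4 to C1 and from O8 to C7. The computed path shows this: 3% into the stretch of the path in which the bonds change, the electronic energy at B3LYP-D3(BJ)/def2-SVP in the gas phase stands at 7.0 kcal/mol above the complex of the two partners; C4-C1 is 2.55 Å long (bond order 0.07), O8-C7 is 2.62 Å long (0.06).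

Now the top. In the calculation, the transition state lies at 23% of the stretch of the path in which the bonds change. On the same scale of bond change, judged by how far the bond changes have come, the transition state is early. The climb itself comes out as a barrier in electronic energy above the complex of the two partners at B3LYP-D3(BJ)/def2-SVP in the gas phase that comes to 10.2 kcal/mol. On the same geometries, the second level gives a barrier in electronic energy above the complex of the two partners at ωB97M-V/def2-TZVP//B3LYP-D3(BJ)/def2-SVP in the gas phase that comes to 12.9 kcal/mol.

I move past the top. Each new bond has a midpoint of its own, and I take them one at a time. For the carbon-carbon bond, C4-C1 reaches half of its change at 40% of the stretch of the path in which the bonds change. For the carbon-oxygen bond, O8-C7 reaches half of its change at 51% of that stretch.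

The question of stages is still open. Here the path has a single stage.

One more stop, on the product side of the top. I look again at the same two distances, at their bond orders, and at where the energy stands against the complex. The path shows this: 51% into the stretch of the path in which the bonds change, the electronic energy at B3LYP-D3(BJ)/def2-SVP in the gas phase stands at 3.8 kcal/mol below the complex of the two partners; C4-C1 is 1.90 Å long (bond order 0.69), O8-C7 is 2.17 Å long (0.49).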